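How high is the barrier? I turn to the drawing. `c1c[n:4][c:2]2c(c1)cc[cH:6][c:7]2-[c:10]1[c:9]([C:3]#N)ccc([cH:1]1)[C@H](c1cncn1C)OCc1ccc(C#N)cc1` The moving part is C10-C7, running from a benzene ring to a quinoline. The ether carbon with its imidazole ring sits on the benzene ring, away from that bond. No bond forms or breaks: this is a rotation around the bond that joins two aromatic rings, through the flat form. Next to the axis, C9 bears a cyano group, C1 bears a hydrogen, C2 belongs to a fused ring and C6 bears a hydrogen. In the flat form C9 lines up with C6, and C1 with C2. Those are the atoms I watch. I need numbers for them. OrbMol v2 (a neural network potential) yielded the energies and coordinates.

The forecaster began from the drawing alone and saw a benzene ring joined to a quinoline at the carbon beside the ring fusion. It judged the named passage the easier of the two, with the slim cyano carbon C3 sliding past H6 in a moderate clash, gentler than a methyl group would give and eased a little by attraction between the polarised hydrogen and the cyano group. It reasoned that H1, on the other edge, met the lone pair of N4 rather than a peri hydrogen, which softened that contact, although the ring-fusion framework still crowded it. The opposite passage, with the cyano group against that lone pair, seemed to cost more. At the transition state it pictured the strain spreading through widened exocyclic angles, a cyano group bent away from H6 and some ring buckling, while the remote ether and imidazole arm played almost no part. It therefore placed the barrier above that of the unsubstituted parent and below that of a naphthyl analogue with an ortho methyl group. It also pictured a strongly twisted start, where conjugation lost to the crowding around the axis.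

Now I read the calculation. Gas-phase electronic energy is meant, measured from the starting minimum, if nothing else is said. It gives a 10.2 kcal/mol barrier in electronic energy. The barrier rests on a single initial conformer. On the barrier in electronic energy the forecaster said 9.0 kcal/mol, which is 1.2 kcal/mol too low. The potential was fitted to ωB97M-V/def2-TZVPD. I also note 10.8 kcal/mol as the free energy of activation at 298 K (low modes after Grimme). Then I compare the ends of the path. Counted from the start, the final form is 2.2 kcal/mol higher in electronic energy. In free energy at 298 K the end lies at 1.6 kcal/mol against the start. The return leg carries a barrier of 8.0 kcal/mol in electronic energy for the way back. I move on to the shape. In the starting form the angle between the two ring planes is about 55°, at the top of the barrier 2°, in the final form about 55°. The guess for the twist at the start, 60°, lay about 5° too wide. C10-C7 is 1.48 Å in the starting form, 1.51 Å at the top of the barrier and 1.48 Å in the final form. The torsion angle C9-C10-C7-C2 measures 179° at the top of the barrier. I check each edge in turn. At the top of the barrier, where C9 meets C6, C3···H6 is down to 2.07 Å. On the edge where C1 faces C2, the closest contact at the top of the barrier is H1···N4 at 1.94 Å. The angle C1-C10-C7 is 120° at all three points. A second flat form, C9 beside C2, was left out.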